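In `O=[C:6]=[CH2:9]` the end carbon C9 bears two hydrogens, and its neighbour C6 is doubly bonded to C9 on one side and to an unlabelled oxygen on the other. In `CC(Cl)=[C:7]=[O:3]` the central carbon C7 is doubly bonded to O3 on one side and, on the other, to a carbon that bears a methyl group and a chlorine atom. Both molecules are ketenes, each a chain of three atoms joined by two double bonds. The reaction as drawn is `O=[C:6]=[CH2:9].CC(Cl)=[C:7]=[O:3]>>C/C(Cl)=[C:7]1\[CH2:9][C:6](=O)[O:3]1`. As drawn, from left to right, this step is a [2+2] cycloaddition of two ketenes to a 4-alkylidene beta-lactone (the diketene type).

Four bonds among the labelled atoms change. Two bonds form. The new bond C9-C7 joins the methylene carbon of the unsubstituted ketene to the central carbon of the substituted one. The new bond C6-O3 joins the central carbon of the unsubstituted ketene to the oxygen of the substituted one. C9-C6 drops to a single bond. C7-O3 drops to a single bond. Two other double bonds stay double as drawn: the one from C6 to its unlabelled oxygen, and the one from C7 to the carbon with the methyl group and the chlorine atom.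

The product has a four-membered ring of C7, C9, C6 and O3, and each ketene gives two atoms to it: C9 and C6 from one, C7 and O3 from the other. C9 is now a ring methylene group between C7 and C6. C6 is a ring carbonyl carbon bonded to O3, and O3 is a ring oxygen between C6 and C7. C7 bears the exocyclic double bond, and the methyl group and the chlorine atom sit at the far end of that double bond, outside the ring.

B3LYP-D3(BJ)/def2-SVP for energies, geometries and harmonic frequencies alike, ideal gases at 298.15 K and 1 atm each; in this class two molecules meet at the saddle point, and barriers count from the separated molecules. The Gibbs free energy of activation is the electronic barrier plus the changes in zero-point energy and thermal enthalpy, plus the entropy term, which is minus the temperature times the change in entropy. This reaction's barrier: 15.9 kcal/mol in electronic energy, 29.8 kcal/mol in free energy; the correction is +13.9 kcal/mol. The entropy term alone comes to +12.9 kcal/mol: at the saddle point two molecules move as one unit, and free motion has turned into vibration. Four in five of 272 counted reactions of the class show a correction from +13.1 kcal/mol to +14.9 kcal/mol, median +14.0 kcal/mol; here it lies inside that range. What to try on a further reaction of the class: add 14.0 kcal/mol, allow a margin of 0.9 kcal/mol; at least four cases in five stayed inside that. This reaction's own sum, 29.9 kcal/mol, misses the computed 29.8 kcal/mol by 0.1 kcal/mol: inside the margin.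

How often such an estimate holds was counted on some computed cases of the class; for further cases it may hold less often.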